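The drawing puts a tert-butyl group next to the reacting atoms: `CC(C)(C)[CH2:1][S:6][S@@:8](C)=[O:9]>>C[S:8][OH:9].CC(C)(C)[CH:1]=[S:6]`. The step drawn here, read from left to right, is a syn elimination of a thiosulfinate over five centres, giving a thiocarbonyl compound and a sulfenic acid. The reactant `C[S@@:8](=[O:9])[S:6][CH2:1]C(C)(C)C` has a methylene carbon, C1, that carries the tert-butyl group, H1 and one further hydrogen, and is bonded to S6. S6 is bonded to S8, a stereocentre as drawn, which bears a methyl group and O9. H1 passes from C1 to O9: C1-H1 breaks and H1-O9 forms. S6-S8 breaks as well. C1-S6 rises to a double bond, and S8-O9 drops to a single bond. At the saddle point, C1, H1, O9, S8 and S6 form a ring of five atoms. The two products are the thiocarbonyl compound `CC(C)(C)[CH:1]=[S:6]`, with C1 as its thiocarbonyl carbon, and the sulfenic acid `C[S:8][OH:9]`, with O9 as its hydroxyl oxygen. A barrier is counted from the reactant at its lowest located minimum; barriers are told in electronic energy, at B3LYP-D3(BJ)/def2-SVP; the geometries are those optimised in the gas phase, and a solvent model enters by single-point energies on them. For this step a barrier of 16.5 kcal/mol in the gas phase stands beside one of 17.7 kcal/mol in a conductor-like polarizable continuum model of acetonitrile: the change of medium shifts the barrier by +1.2 kcal/mol. With 89 steps of this class counted, the same change of medium shifts the barrier by +0.9 kcal/mol in the median, and by +0.1 kcal/mol to +1.5 kcal/mol in eight of ten; this step, itself counted, lies within that span. As for a further step of this class, the barrier in the gas phase plus 0.9 kcal/mol serves as the estimate of the one in the conductor-like model of acetonitrile; that estimate has a margin of 0.8 kcal/mol, the farthest that the span runs from its median; such a margin leaves the continuum model's own error aside; at 0.8 kcal/mol the margin is over half of the median's 0.9 kcal/mol: the rule says which way the barrier shifts rather than how far. This step's barrier by the rule is 16.5 kcal/mol plus 0.9 kcal/mol, which is 17.4 kcal/mol; in the conductor-like model of acetonitrile the calculation finds 17.7 kcal/mol; the gap, 0.3 kcal/mol, lies inside the margin; with nothing added the gap would be 1.2 kcal/mol. The def2-SVP basis is too small for the bonds of oxidised sulfur. On the same geometries the more reliable ωB97M-V/def2-TZVP gives this step a gas-phase barrier of 27.3 kcal/mol.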